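`CCOC(=O)/[C:2]([CH:3]=[CH2:9])=[CH:6]/[C:7](C)=[C:8]=O`

What does a change of group on C2 do to a ring closure in which C2 itself gains no bond and loses none? We put the ethoxycarbonyl member on the board, `CCOC(=O)/[C:2]([CH:3]=[CH2:9])=[CH:6]/[C:7](C)=[C:8]=O>>CCOC(=O)[C:2]1=[CH:3][CH2:9][C:8](=O)[C:7](C)=[CH:6]1`, and beside it the reactant of the 4-bromophenyl member, `[CH2:9]=[CH:3]/[C:2](=[CH:6]\[C:7](C)=[C:8]=O)c1ccc(Br)cc1`. Reading the labels, C8-C9 forms, and that is the one new bond in either drawing. From that new bond we walk back along the chain. C3-C9 drops to a single bond and C2-C3 rises to a double bond. Going the other way from C2, C6-C2 drops to a single bond, C7-C6 rises to a double bond, and C8-C7 drops to a single bond. The product of the ethoxycarbonyl member, `CCOC(=O)C1=CCC(=O)C(C)=C1`, carries a six-membered ring.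

The varied group sits on C2, and C2 is a neighbour of neither reacting end. C2 is joined to C3, and C3 to C9; C2 is also joined to C6, C6 to C7, and C7 to C8. Does a group placed there reach the barrier at all? If it does, where at the transition state do we look?

For the energies, the level is ωB97M-V/def2-TZVP//B3LYP-D3(BJ)/def2-SVP in the gas phase and the energies are given in electronic energy, unless something else is named; a barrier is counted from the minimum at the reactant end of the path. In the calculation, going from the 4-bromophenyl member to the ethoxycarbonyl member lowers the barrier in electronic energy above the minimum at the reactant end of the path at ωB97M-V/def2-TZVP//B3LYP-D3(BJ)/def2-SVP in the gas phase by 1.5 kcal/mol, from 10.0 kcal/mol to 8.5 kcal/mol.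

Now we turn to each saddle point. For bonds and charges, the bond orders are of Wiberg's kind, in the IAO basis and the charges are IAO charges, at B3LYP-D3(BJ)/def2-SVP. Along the computed paths, the transition state is early in both members. The one new bond joins C8 to C9. What charge does each of these atoms carry in the two members? The two members are about the same in the charge on C8 and the charge on C9, all at the transition state.

Where does the step end? The reaction energy in electronic energy between the minima at the two ends of the path at ωB97M-V/def2-TZVP//B3LYP-D3(BJ)/def2-SVP in the gas phase for the 4-bromophenyl member, -33.5 kcal/mol, and that for the ethoxycarbonyl member, -33.0 kcal/mol, are about the same.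

We close with the barriers from the method that built the geometries. The ethoxycarbonyl member has a barrier of 5.2 kcal/mol in electronic energy above the minimum at the reactant end of the path at B3LYP-D3(BJ)/def2-SVP in the gas phase for the ethoxycarbonyl member. The 4-bromophenyl member has a barrier of 6.4 kcal/mol in electronic energy above the minimum at the reactant end of the path at B3LYP-D3(BJ)/def2-SVP in the gas phase for the 4-bromophenyl member.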